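What could a forecaster know here, and what could it only infer? The forecaster saw the drawn structures and the list of bonds that change, and it saw no number of the calculation. The step as drawn is `C[C:2](=O)[C:4](=[O:9])/[CH:3]=[C:6](\C)O>>C[C:2](=O)[C:6](C)(O)[CH:3]=[C:4]=[O:9]`.

Start with what the drawing settles. On the left, C2, the carbonyl carbon of the acetyl group, is bonded to C4. On the right, the same carbon is bonded to C6, which carries a methyl group and a hydroxyl group on both sides. So C2-C6 forms and C4-C2 breaks. C4-C3 rises to a double bond and C6-C3 drops to a single bond. In the product, C4 is double-bonded to both C3 and O9. The drawing leaves three things open: the height of the climb, the lengths of the two partial bonds, and the look of the transition state.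

The forecaster pictured a shift of the acetyl group through a four-membered ring of C2, C4, C3 and C6. It reasoned that the lone pair of the hydroxyl group should push electrons through the double bond toward C2. The forecaster argued that orbital alignment in such a ring should be poor, and that the hydroxyl group should ease the climb only somewhat. It reasoned that giving up the conjugated diketone and the enol should cost energy. The forecaster expected an uphill step, and it concluded that the transition state should resemble the product and be late. A step of that kind should have C2-C6 fairly well developed and a little shorter than C4-C2.

Each of these items now needs its number, and the height comes next. What follows is electronic energy at ωB97M-V/def2-TZVP on geometries from B3LYP-D3(BJ)/def2-SVP in the gas phase wherever nothing else is named, with each barrier counted from the minimum at the reactant end of the path. Keeping the structures of the saddle point and of the minima on both sides as B3LYP-D3(BJ)/def2-SVP gave them, the barrier in electronic energy above the minimum at the reactant end of the path in the gas phase is 62.8 kcal/mol at B3LYP-D3(BJ)/def2-SVP, 64.9 kcal/mol at M06-2X/def2-TZVP and 64.6 kcal/mol at ωB97M-V/def2-TZVP. The blind forecast of 40.0 kcal/mol for the barrier in electronic energy above the minimum at the reactant end of the path at ωB97M-V/def2-TZVP//B3LYP-D3(BJ)/def2-SVP in the gas phase came out 24.6 kcal/mol too low.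

What separates the two ends of the path? The calculation has a 5.1 kcal/mol reaction energy in electronic energy between the minima at the two ends of the path at ωB97M-V/def2-TZVP//B3LYP-D3(BJ)/def2-SVP in the gas phase.

Then the lengths, where the finished bonds give the reference: the optimised structures have a C4-C2 distance of 1.55 Å at the reactant end of the path and a C2-C6 distance of 1.56 Å at the product end of the path. What does the saddle point have for the forming bond? It has a C2-C6 distance of 2.26 Å at the transition state. The forecast of 1.98 Å for C2-C6 came out 0.28 Å too short. For the breaking bond, the saddle point has a C4-C2 distance of 1.96 Å. The forecast of 2.12 Å for C4-C2 came out 0.16 Å too long. Set side by side, C2-C6 at the transition state, 2.26 Å, is longer than C4-C2, 1.96 Å.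

Does the path pass through any intermediate stage? Along the path the bonds change in one stage.

A distance alone says little about how far a bond has come, so bond orders are needed. The charges are IAO charges and the bond orders are of Wiberg's kind, in the IAO basis, at B3LYP-D3(BJ)/def2-SVP. The saddle point carries a bond order of 0.26 for C2-C6 at the transition state and a bond order of 0.43 for C4-C2. The other three bonds on the list stand at a bond order of 1.51 for C4-C3, a bond order of 1.77 for C4-O9 and a bond order of 1.12 for C6-C3.

And the charges on the carbons that trade the acetyl group? The calculation sets C4 with a charge of 0.30 e at the reactant end of the path beside C4 with a charge of 0.34 e at the transition state, and C6 with a charge of 0.28 e at the reactant end of the path beside C6 with a charge of 0.32 e at the transition state.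

What remains is the measure of progress. C2-C6 has made 29% of its change in bond order, and C4-C2 has made 53% of its change in bond order. On average the two forming and breaking bonds stand at 41% of their change in bond order, and the structure has a synchronicity of 0.71 at the transition state. On the look of the saddle point, the blind forecast that the transition state would be late does not hold: this is a central transition state.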